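`CC(=O)N(C)[C@H:6](C)[CH2:9][O:3][C:8](C)=[O:7]`

When I read a step like this I look for the ring of atoms where the bonds change, and at the transition state of this step the reacting atoms form a ring of six: H6, C6, C9, O3, C8 and O7. The reaction as drawn is `CC(=O)N(C)[C@H:6](C)[CH2:9][O:3][C:8](C)=[O:7]>>C[C:8]([OH:7])=[O:3].CC(=O)N(C)[C:6](C)=[CH2:9]`. As drawn, from left to right, this step is an ester pyrolysis (syn elimination of an acid from a carboxylic or carbonic ester).

Walk round the reactant `C[C:8](=[O:7])[O:3][CH2:9][C@@H:6](C)N(C)C(C)=O` on the drawing. C6 is the stereocentre; it holds a methyl group, the amide nitrogen, the hydrogen H6 and the methylene carbon C9. C9 holds the ester oxygen O3. O3 is joined to the acetyl carbon C8, and C8 carries the carbonyl oxygen O7 and a methyl group. H6 and O7 are the two atoms that have to meet to close the ring.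

Three drawn bonds are at stake: H6-O7 forms, H6-C6 breaks and C9-O3 breaks. On the product side, C6-C9 rises to a double bond, O3-C8 rises to a double bond and C8-O7 drops to a single bond. The right-hand side of the drawing holds a carboxylic acid, with the former H6 now on O7, and an alkene that keeps the amide nitrogen on C6. I follow all this now from the reactant end of the path to the product end.

Barriers are counted from the minimum at the reactant end of the path; unless something else is named they are given in electronic energy, in the gas phase, at B3LYP-D3(BJ)/def2-SVP. By bond order is meant the Wiberg bond order in the IAO basis.

The atoms to watch are H6, O7, C6, C9 and O3: at 3% of the stretch of the path in which the bonds change the electronic energy at B3LYP-D3(BJ)/def2-SVP in the gas phase is 14.8 kcal/mol above the minimum at the reactant end of the path, with H6-O7 at 1.79 Å (bond order 0.05), H6-C6 at 1.08 Å (0.87), C9-O3 at 1.48 Å (0.89).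

Where does the transition state lie? The transition state lies at 76% of the stretch of the path in which the bonds change.

How high is the climb to that point? The climb comes out as a 47.3 kcal/mol barrier in electronic energy above the minimum at the reactant end of the path at B3LYP-D3(BJ)/def2-SVP in the gas phase. Alongside it stands a 51.9 kcal/mol barrier in electronic energy above the minimum at the reactant end of the path at ωB97M-V/def2-TZVP//B3LYP-D3(BJ)/def2-SVP in the gas phase.

What do the changing bonds look like at the top? At 76% of the stretch of the path in which the bonds change the electronic energy at B3LYP-D3(BJ)/def2-SVP in the gas phase is 47.3 kcal/mol above the minimum at the reactant end of the path, with H6-O7 at 1.31 Å (bond order 0.36), H6-C6 at 1.31 Å (0.46), C9-O3 at 2.08 Å (0.32). For H6 and its two partners, H6-C6 and H6-O7 are about equally far along at the transition state.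

And how far along is the transition state as a whole? Judged by how far the bond changes have come at the transition state, 56% on average (under 40% early, over 60% late), the transition state is central; the per cent of the stretch says where it lies on the way, which is another measure. Along the path the bonds change in one stage.

Beyond the transition state, look again at H6, O7, C6, C9 and O3: at 95% of the stretch of the path in which the bonds change the electronic energy at B3LYP-D3(BJ)/def2-SVP in the gas phase is 35.2 kcal/mol above the minimum at the reactant end of the path, with H6-O7 at 1.00 Å (bond order 0.72), H6-C6 at 1.74 Å (0.10), C9-O3 at 2.21 Å (0.09).

At 95% of that stretch the path is not yet at its end: the energy there lies 32.1 kcal/mol above the minimum at the product end of the path. The whole step carries a 3.1 kcal/mol reaction energy in electronic energy between the minima at the two ends of the path at B3LYP-D3(BJ)/def2-SVP in the gas phase.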